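Let us put the step on the board: `Clc1ccc([C:3](=[CH2:5])[N-:1][N+:2]#[C:9]c2ccccc2)cc1>>Clc1ccc([C:3]2=[N:1][N:2]=[C:9](c3ccccc3)[CH2:5]2)cc1`. We read the left side atom by atom. C3 carries a phenyl ring with chlorine para to the attachment, the methylene end C5 through a double bond, and N1, which bears the formal negative charge. N1 is joined to N2, which bears the formal positive charge, and N2 is triply bonded to C9. C9 carries the plain phenyl ring. The product on the right holds a new five-membered ring and no formal charges. C9-C5 forms, joining the methylene end to the carbon that bears the plain phenyl ring. As drawn, N1-C3 rises to a double bond, C3-C5 drops to a single bond, and C9-N2 goes from a triple to a double bond.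

The step drawn here, read from left to right, is a 1,5-electrocyclisation of an N-vinyl nitrile imine.

How high is the climb to the saddle point? And when we say "the barrier", which number do we mean? One convention first: unless something else is named, an energy here is an electronic energy at ωB97M-V/def2-TZVP on geometries from B3LYP-D3(BJ)/def2-SVP in the gas phase, and a barrier is counted from the reactant at its lowest located minimum. The opening number on the board is a barrier in electronic energy above the reactant at its lowest located minimum at ωB97M-V/def2-TZVP//B3LYP-D3(BJ)/def2-SVP in the gas phase that comes to 12.9 kcal/mol.

Now we walk through the kinds of energy for this same saddle point. Next to the bare value we write a barrier in electronic energy with zero-point energy above the reactant at its lowest located minimum at ωB97M-V/def2-TZVP//B3LYP-D3(BJ)/def2-SVP in the gas phase that comes to 12.3 kcal/mol. Then comes a barrier in enthalpy above the reactant at its lowest located minimum at ωB97M-V/def2-TZVP//B3LYP-D3(BJ)/def2-SVP in the gas phase that comes to 11.6 kcal/mol.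

The next quantity is the difference, at constant temperature and pressure, in thermodynamic potential between the saddle point, with its reaction coordinate left out, and the reactant, and it goes into the rate constant of transition state theory. Here we write down a barrier in free energy (harmonic, 1 atm) above the reactant at its lowest located minimum at ωB97M-V/def2-TZVP//B3LYP-D3(BJ)/def2-SVP in the gas phase that comes to 14.0 kcal/mol. Treating the low modes differently brings us to a barrier in free energy (low modes after Grimme, 1 atm) above the reactant at its lowest located minimum at ωB97M-V/def2-TZVP//B3LYP-D3(BJ)/def2-SVP in the gas phase that comes to 13.3 kcal/mol. Changing the standard state, we have a barrier in free energy (harmonic, 1 M) above the reactant at its lowest located minimum at ωB97M-V/def2-TZVP//B3LYP-D3(BJ)/def2-SVP in the gas phase that comes to 14.0 kcal/mol, and beside it a barrier in free energy (low modes after Grimme, 1 M) above the reactant at its lowest located minimum at ωB97M-V/def2-TZVP//B3LYP-D3(BJ)/def2-SVP in the gas phase that comes to 13.3 kcal/mol.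

We can also make this walk in shifts, on the level that produced the geometries. The zero-point term comes first: going from electronic energy to electronic energy with zero-point energy at B3LYP-D3(BJ)/def2-SVP in the gas phase moves the barrier, counted from the reactant at its lowest located minimum, by 0.6 kcal/mol, which counts as about the same. Then the enthalpy: going from electronic energy to enthalpy at B3LYP-D3(BJ)/def2-SVP in the gas phase lowers the barrier, counted from the reactant at its lowest located minimum, by 1.3 kcal/mol. Then the free energy: going from electronic energy to free energy (harmonic, 1 atm) at B3LYP-D3(BJ)/def2-SVP in the gas phase raises the barrier, counted from the reactant at its lowest located minimum, by 1.1 kcal/mol.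

Now we hold the structures still and change the method behind the energies. With the saddle point and the minima on both sides kept as optimised at B3LYP-D3(BJ)/def2-SVP, the barrier in electronic energy above the reactant at its lowest located minimum in the gas phase comes to 16.0 kcal/mol at B3LYP-D3(BJ)/def2-SVP, 15.1 kcal/mol at B3LYP/6-31G(d), 15.0 kcal/mol at B3LYP-D3(BJ)/def2-TZVP, 14.9 kcal/mol at PBE0-D3(BJ)/def2-TZVP and 12.9 kcal/mol at ωB97M-V/def2-TZVP. Two of these we also read as shifts. Going from B3LYP-D3(BJ)/def2-SVP to B3LYP/6-31G(d)//B3LYP-D3(BJ)/def2-SVP, in electronic energy in the gas phase, moves the barrier, counted from the reactant at its lowest located minimum, by 0.9 kcal/mol, which counts as about the same. Going from B3LYP-D3(BJ)/def2-SVP to PBE0-D3(BJ)/def2-TZVP//B3LYP-D3(BJ)/def2-SVP, in electronic energy in the gas phase, lowers the barrier, counted from the reactant at its lowest located minimum, by 1.1 kcal/mol.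

Last, we surround the molecule with a continuum. Going from the gas phase to a conductor-like polarizable continuum model of acetonitrile at B3LYP-D3(BJ)/def2-SVP, in electronic energy, moves the barrier, counted from the reactant at its lowest located minimum, by 0.1 kcal/mol, which counts as about the same, and going from the gas phase to the SMD (solvation model based on density) continuum model of acetonitrile at B3LYP-D3(BJ)/def2-SVP, in electronic energy, moves the barrier, counted from the reactant at its lowest located minimum, by 0.1 kcal/mol, which counts as about the same. Going from the gas phase to a conductor-like polarizable continuum model of toluene at B3LYP-D3(BJ)/def2-SVP, in electronic energy, moves the barrier, counted from the reactant at its lowest located minimum, by 0.0 kcal/mol, which counts as about the same, and going from the gas phase to the SMD (solvation model based on density) continuum model of toluene at B3LYP-D3(BJ)/def2-SVP, in electronic energy, moves the barrier, counted from the reactant at its lowest located minimum, by 0.4 kcal/mol, which counts as about the same.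

Where does all this lead? The step shows a reaction energy in electronic energy between the minima at the two ends of the path at B3LYP-D3(BJ)/def2-SVP in the gas phase that comes to -42.2 kcal/mol. The path has a reaction energy in electronic energy between the minima at the two ends of the path at ωB97M-V/def2-TZVP//B3LYP-D3(BJ)/def2-SVP in the gas phase that comes to -52.4 kcal/mol.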